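In `CC(C)c1ccc([CH2:2][c:7]2[n:9][o:8][c:4](=O)[o:1]2)cc1` a methylene carbon, C2, stands between two rings: a benzene ring with an isopropyl group para to C2, and a five-membered ring attached through C7. The step as drawn is `CC(C)c1ccc([CH2:2][c:7]2[n:9][o:8][c:4](=O)[o:1]2)cc1>>CC(C)c1ccc([CH2:2][N:9]=[C:7]=[O:1])cc1.O=[C:4]=[O:8]`. As drawn, from left to right, this step is a loss of carbon dioxide from a dioxazolone to an isocyanate (the Lossen type). C7 is the ring carbon that bears the substituent, and its ring neighbours are N9 and O1. N9 carries no substituent and is bonded to C7 and O8. O8 links N9 to C4. C4 bears the exocyclic carbonyl oxygen and closes the ring through O1, which leaves three oxygen atoms around C4: O8, O1 and the carbonyl oxygen. N9-O8 is the one bond in the molecule between two atoms that are both nitrogen or oxygen. The benzene ring and the isopropyl group carry none of the bonds that change. Between the two sides of the reaction, three bonds break. C2-C7 is lost, and the methylene carbon parts from the ring carbon that held it. N9-O8 breaks and C4-O1 breaks, which opens the ring at two places and divides its atoms into two sets: C7, N9 and O1 on one side, C4, O8 and the carbonyl oxygen on the other. One bond forms: the new bond C2-N9 places the methylene carbon on the nitrogen. C7-O1 rises to a double bond, which leaves C7 of the isocyanate between N9 and O1. O8-C4 rises to a double bond, which leaves C4 in carbon dioxide with a double bond to each oxygen. Geometries from B3LYP-D3(BJ)/def2-SVP; on them electronic energies in the gas phase, barriers from the reactant at its lowest located minimum. Between M06-2X/def2-TZVP and ωB97M-V/def2-TZVP this step's barrier moves by -3.6 kcal/mol: from 45.5 kcal/mol to 41.9 kcal/mol. That move has a median of -4.2 kcal/mol in its class (132 steps computed alike) and runs from -4.8 kcal/mol to -3.6 kcal/mol in eight of ten: this step lies at the upper edge of that span. What to allow for on a next step of this class computed alike: 0.6 kcal/mol around the barrier at M06-2X/def2-TZVP with the class's median added, as in eight of ten or more of these steps. For this step too the sum came within the allowance: 41.3 kcal/mol, 0.6 kcal/mol from its barrier at ωB97M-V/def2-TZVP.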